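The reactions as drawn are `COC(=O)C[N+:9]([B-:8](F)(F)[CH2:7][CH:5]=[CH2:4])=[CH2:6]>>COC(=O)C[N:9]([B:8](F)F)[CH2:6][CH2:4][CH:5]=[CH2:7]` for the (methoxycarbonyl)methyl member and `F[B-:8](F)([CH2:7][CH:5]=[CH2:4])[N+:9](C1CC1)=[CH2:6]>>F[B:8](F)[N:9](C1CC1)[CH2:6][CH2:4][CH:5]=[CH2:7]` for the cyclopropyl member. As drawn, from left to right, either reaction is a transfer of the allyl group from boron to the imine carbon within the adduct of an allylborane with an imine, over a ring of six, giving an aminoborane.

Both reactants share one skeleton. Boron B8, four-coordinate and formally negative, bears two fluorine atoms and the allyl methylene carbon C7, and its fourth bond goes to the formally positive imine nitrogen N9. N9 is double-bonded to the methylene carbon C6, and the allyl chain ends in the terminal alkene carbon C4, joined to C5. In both reactions a new bond C4-C6 forms and C7-B8 breaks, in the same step. C4-C5 drops to a single bond, C5-C7 rises to a double bond, and N9-C6 drops to a single bond. The reacting atoms form a ring of six, C4, C5, C7, B8, N9 and C6, in a chair. The one group that varies stands on N9, next to both C6 and B8. In the (methoxycarbonyl)methyl member it is a methylene carrying a methyl ester group; in the cyclopropyl member it is a three-membered carbon ring bound through one of its carbons. Each product is a neutral aminoborane: N9 bears the varied group, three-coordinate B8 with its two fluorine atoms, and a four-carbon chain attached through C6 and ending in the terminal double bond C5-C7.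

A gap is called only where it is larger than 1.0 kcal/mol; the zero of both barriers is the reactant at its lowest located minimum; the geometries come from the gas phase for both media; every barrier below is an electronic energy at B3LYP-D3(BJ)/def2-SVP. In the gas phase one finds a barrier of 4.4 kcal/mol for the (methoxycarbonyl)methyl member and of 6.6 kcal/mol for the cyclopropyl member; between the two lies a gap of 2.2 kcal/mol, the (methoxycarbonyl)methyl member being the lower. In a conductor-like polarizable continuum model of toluene the barrier is 5.1 kcal/mol for the (methoxycarbonyl)methyl member and 7.7 kcal/mol for the cyclopropyl member, a gap of 2.6 kcal/mol with the (methoxycarbonyl)methyl member as the lower. The change from the gas phase to the conductor-like model of toluene moves the (methoxycarbonyl)methyl member's barrier by +0.7 kcal/mol and the cyclopropyl member's by +1.1 kcal/mol: the gap (the cyclopropyl member's barrier less the (methoxycarbonyl)methyl member's) goes from +2.2 kcal/mol to +2.6 kcal/mol and so moves by 0.4 kcal/mol. Taking the counted pairs of the class together, 182 pairs of 134 reactions, a gap moves by 0.3 kcal/mol in the median where a barrier moves by 1.1 kcal/mol (sizes alone), and by 0.6 kcal/mol or less in eight pairs of ten; of the 117 pairs with a called gap in the gas phase the order is the same in the conductor-like model of toluene for 110, the other way round for none and too close to call for 7; the class's count takes in this pair too. If a further pair of this class is in question, what the gap is in the gas phase serves as the estimate in the conductor-like model of toluene, and eight of ten stay within 0.6 kcal/mol of that; the barriers themselves move at least twice as far: 1.1 kcal/mol in the median against 0.3 kcal/mol; these numbers leave aside how near the continuum model comes to the truth. For this pair the gap's move is 0.4 kcal/mol: within the 0.6 kcal/mol that covers eight cases of ten; the (methoxycarbonyl)methyl member has the lower barrier in the gas phase and in the conductor-like model of toluene alike: the order holds.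

How often such an estimate holds was counted on some computed cases of the class; for further cases it may hold less often.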